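A: Start from the drawing of the tert-butyl member, `CC(C)(C)c1ccc[c:5]([O:9][C:3](C)=[S:8])c1>>CC(C)(C)c1ccc[c:5]([S:8][C:3](C)=[O:9])c1`. C5 is a ring carbon and carries O9; O9 is bonded to C3, and C3 carries a methyl group and a double bond to S8.

B: And the other member?

A: It is `C[C:3](=[S:8])[O:9][c:5]1cccc(C(=O)C(F)(F)F)c1`, and its reacting atoms are again C5, O9, C3 and S8. The one change is on the ring: a trifluoroacetyl group stands where the tert-butyl group stood. In the tert-butyl group, the atom bonded to the ring carries three methyl groups. In the trifluoroacetyl group, it is a carbonyl carbon carrying a trifluoromethyl group.

B: Where does that group sit relative to the reacting atoms?

A: On a ring carbon with one ring carbon between it and C5. It stands on no atom that gains or loses a bond, and on no neighbour of one.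

B: What has to happen in either member?

A: C5-S8 forms and C5-O9 breaks. C3-S8 drops to a single bond, and O9-C3 rises to a double bond. The ring ends up on S8, and C3 ends up as a carbonyl carbon.

B: Two questions, then. Does a change that stands off the reacting atoms reach the barrier at all? And if it does, does anything show at C5, where the two drawn bonds change, or at S8?

A: The barrier comes first. On the energies, unless the sentence names something else, read every energy as electronic energy at ωB97M-V/def2-TZVP on geometries from B3LYP-D3(BJ)/def2-SVP in the gas phase and every barrier as measured from the reactant at its lowest located minimum. From the tert-butyl member to the trifluoroacetyl member the barrier in electronic energy above the reactant at its lowest located minimum at ωB97M-V/def2-TZVP//B3LYP-D3(BJ)/def2-SVP in the gas phase goes down by 1.4 kcal/mol, from 44.2 kcal/mol to 42.8 kcal/mol.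

B: Now the transition states. C5 belongs to the ring that carries the change. How far have C5-O9 and C5-S8 come?

A: By bond order is meant the Wiberg bond order in the IAO basis, by charge the IAO charge, at B3LYP-D3(BJ)/def2-SVP. At the transition state of the tert-butyl member, C5-O9 and C5-S8 are about equally far along. Across the pair, the two members are about the same in the mean share of their change in bond order that the two forming and breaking bonds have made, the charge on C5, the charge on O9 and the synchronicity, all at the transition state. As for the place of the saddle point on the path, the transition state is central in both members.

B: And S8, the atom that gains the bond to C5? What charge does it carry in each member?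

A: The charge on S8 at the transition state of the trifluoroacetyl member, -0.02 e, is more positive than that at the transition state of the tert-butyl member, -0.06 e.

B: Where does the step end?

A: The reaction energy in electronic energy between the reactant and the product, each at its lowest located minimum at ωB97M-V/def2-TZVP//B3LYP-D3(BJ)/def2-SVP in the gas phase for the tert-butyl member, -11.9 kcal/mol, and that for the trifluoroacetyl member, -11.9 kcal/mol, are about the same.

B: And the two barriers on the method that supplied the geometries?

A: The barrier in electronic energy above the reactant at its lowest located minimum at B3LYP-D3(BJ)/def2-SVP in the gas phase for the tert-butyl member, 42.2 kcal/mol, is higher than that for the trifluoroacetyl member, 40.8 kcal/mol.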